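In `C1CO[B:8]([CH2:3][C:2]#[CH:7])O1.Fc1ccc([CH:5]=[O:9])cc1>>Fc1ccc([C@H:5]([CH:7]=[C:2]=[CH2:3])[O:9][B:8]2OCCO2)cc1`, the left side carries a boron atom, B8, bonded to the methylene carbon C3 of a propargyl group, and a formyl carbon, C5, attached to a benzene ring with a fluorine para to it.

The step drawn here, read from left to right, is a propargylboration of an aldehyde, in which the far end of the triple bond takes the carbonyl carbon over a ring of six.

The boron reactant, `[CH:7]#[C:2][CH2:3][B:8]1OCCO1`, is a cyclic boronic ester: B8 lies in a five-membered ring closed by two oxygens and an ethylene bridge, and the propargyl chain runs from C3 through C2 to the terminal alkyne carbon C7, which bears one hydrogen. The second reactant, `[O:9]=[CH:5]c1ccc(F)cc1`, is para-fluorobenzaldehyde, whose carbonyl group consists of C5 and O9. The right side holds one molecule, `[CH2:3]=[C:2]=[CH:7][C@H:5]([O:9][B:8]1OCCO1)c1ccc(F)cc1`, the borate ester of a secondary allenyl alcohol. Two bonds are new in it: C7-C5 joins the chain to the former carbonyl carbon, and B8-O9 joins the boron to the former carbonyl oxygen. C3-B8 is lost, which leaves C3 as the terminal methylene carbon of the chain. C2-C3 rises to a double bond, while C7-C2, a triple bond on the left, is a double bond on the right, giving the allene unit. O9-C5 drops to a single bond. C5, bonded to O9, C7, the ring and one hydrogen, is a stereocentre in the product and is drawn as a single configuration. B8 bears three oxygens on the right side, O9 among them.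

A reaction energy here is the product side's energy less the reactant side's, taken between the separate, relaxed molecules of the two sides; the class is one in which two molecules become one; the level is B3LYP-D3(BJ)/def2-SVP in the gas phase, for geometries and harmonic frequencies too; for the free energies every species is an ideal gas at 1 atm and 298.15 K; the entropy term is minus the temperature times the change of entropy, product side less reactant side, a plus sign for entropy lost.

The electronic reaction energy of this step, -40.7 kcal/mol, becomes -25.4 kcal/mol in free energy: the correction amounts to +15.3 kcal/mol.

One molecule is left where two moved and turned freely, their lost motion now vibration: the entropy term alone comes to +12.9 kcal/mol; zero-point energy and thermal enthalpy account for the other +2.4 kcal/mol of the correction.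

Class aside, over 30,148 computed steps in which two molecules become one, none larger than 28 non-hydrogen atoms, the corrections centre on a median of +18.1 kcal/mol, with four in five between +16.0 kcal/mol and +19.8 kcal/mol; a step of an unknown class can go by the rule by the count of molecules: add 18.1 kcal/mol to its electronic reaction energy, with a margin of 2.1 kcal/mol. The margin is too narrow for some kinds of joining, though, whose correction is only about 15 kcal/mol.

Counting this class alone, 48 steps give a median correction of +16.4 kcal/mol, four in five between +14.9 kcal/mol and +17.6 kcal/mol; the step told here stands inside that range.

To estimate the reaction energy in free energy of a further step of this class, add 16.4 kcal/mol to its electronic reaction energy and allow a margin of 1.5 kcal/mol, which is that range's greatest distance from the median and holds at least four in five of the counted corrections; a margin here is on the correction alone, not on the reaction energy's own accuracy.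

On this step the rule by the count of molecules gives -22.6 kcal/mol against -25.4 kcal/mol computed: 2.8 kcal/mol apart, outside the count's margin of 2.1 kcal/mol.

With the class known, -40.7 kcal/mol plus 16.4 kcal/mol comes to -24.3 kcal/mol, which leaves 1.1 kcal/mol to the computed -25.4 kcal/mol, inside the class's margin of 1.5 kcal/mol; here the class's rule comes nearer.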